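The reactant `[O:9]=[CH:3][N:5]1C[CH2:4]1` is a three-membered ring of one nitrogen and two carbons, and the nitrogen N5 carries a formyl group. In that group the carbon C3 is bonded to N5, to the oxygen O9 and to the hydrogen H3. Next to N5 in the ring sits C4, which bears the hydrogen H4. The labelled reaction is `C1[N:5]([CH:3]=[O:9])[CH2:4]1>>[H][H].C1[N:5]=[CH:4]1.[O+:9]#[C-:3]`.

Which bonds must change can be read from the two sides. C3-H3 breaks, C4-H4 breaks and C3-N5 breaks, while H3-H4 forms. The two hydrogens leave as `[H][H]`, the formyl carbon and its oxygen leave as `[C-:3]#[O+:9]` with C3-O9 rising to a triple bond, and N5-C4 rises to a double bond in `C1=NC1`. Five of the six named atoms form a ring at the transition state, and O9 lies outside that ring.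

What would one expect from the structures alone? The forecaster reasoned that the breaking bonds would have to stretch badly before the new bonds could pay anything back. It reasoned that the nitrogen lone pair would stop stabilising the reactant as the bond to the formyl carbon stretched. The forecaster judged that the products should lie above the reactant, so it expected a costly barrier and a late transition state. On the sequence, the forecaster pictured C4-H4 as the weak link that should lengthen first, and it thought that H3-H4 would form only once H4 was almost free. The forecaster thought that C3-N5 would let go after the hydrogen pair had left, so that the descent should show a second phase and the path would run in two stages.

Two conventions come ahead of the numbers. Throughout, energies are given in electronic energy at B3LYP-D3(BJ)/def2-SVP in the gas phase, unless something else is named, and a barrier is counted from the minimum at the reactant end of the path. Also, by bond order is meant the Wiberg bond order in the IAO basis.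

Where do the four bonds stand in the middle of the stretch? The place to look is the pair of hydrogens between C3 and C4, and beside them the link from the formyl carbon to the nitrogen: 50% into the stretch of the path in which the bonds change, the electronic energy at B3LYP-D3(BJ)/def2-SVP in the gas phase stands at 82.6 kcal/mol above the minimum at the reactant end of the path; H3-H4 is 0.95 Å long (bond order 0.48), C3-H3 is 1.59 Å long (0.36), C4-H4 is 1.50 Å long (0.41), C3-N5 is 1.92 Å long (0.50).

Do the bonds to hydrogen move as a group? In the calculation, along the path C3-H3 and C4-H4 change together, and along the path C3-H3 and H3-H4 change together. As to the sequence of the ring hydrogen's bond and the new bond, the blind forecast that C4-H4 would change before H3-H4 along the path has the numbers leaning in its favour: they put C4-H4 ahead, though not by enough on every measure for a firm call. The forecast that the path would run in two stages does not hold: along the path the bonds change in one stage.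

Where does the transition state lie? The calculation finds that the transition state lies at 55% of the stretch of the path in which the bonds change. On its position, the blind forecast that the transition state would be late holds: judged by how far the bond changes have come, the transition state is late.

How high is the top of the path? The climb ends in a barrier in electronic energy above the minimum at the reactant end of the path at B3LYP-D3(BJ)/def2-SVP in the gas phase that comes to 83.6 kcal/mol. On the same geometry the second level yields a barrier in electronic energy above the minimum at the reactant end of the path at ωB97M-V/def2-TZVP//B3LYP-D3(BJ)/def2-SVP in the gas phase that comes to 83.9 kcal/mol. For the height itself, the blind forecast of 84.0 kcal/mol for the barrier in electronic energy above the minimum at the reactant end of the path at B3LYP-D3(BJ)/def2-SVP in the gas phase was 0.4 kcal/mol too high, which counts as a hit.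

What is left of the old bonds beyond the top? The thing to watch now is the separation of the hydrogen pair from both carbons, and what remains between C3 and N5: 76% into the stretch of the path in which the bonds change, the electronic energy at B3LYP-D3(BJ)/def2-SVP in the gas phase stands at 75.7 kcal/mol above the minimum at the reactant end of the path; H3-H4 is 0.79 Å long (bond order 0.87), C3-H3 is 1.96 Å long (0.09), C4-H4 is 2.02 Å long (0.07), C3-N5 is 2.07 Å long (0.26).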